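How high is the barrier of the step `C[CH:5](/[N:1]=[N:7]/N)[C:2](C)(C)[CH3:3]>>C[C:2](C)=[CH2:3].C[CH-:5][NH:1][N:7]=[NH2+]` at each level of theory, and how far does the number differ from level to level?

N1-H3 forms, while C2-C5 and C3-H3 break. C2-C3 rises to a double bond, as does the bond from N7 to the terminal nitrogen, and N7-N1 drops to a single bond. The drawn structures show where these bonds sit. In the reactant, C5 carries a methyl group, a hydrogen and N1, the start of a chain of three nitrogen atoms. N1 is doubly bonded to N7, and N7 carries an amino group. C2 carries two methyl groups beside C3, and H3 sits on C3. H3 therefore has to pass from C3 to N1 while C5 and C2 come apart. One neutral molecule becomes two products. The alkene holds C2, C3 and the two methyl groups of C2. The other product holds C5, N1 and N7, with a formal negative charge on C5 and a formal positive charge on the nitrogen at the end of the chain.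

At the saddle point, five of the six named atoms form a ring, and a bond that changes lies outside it. That saddle point and the minima on both sides were optimised at B3LYP-D3(BJ)/def2-SVP. Every other level in this answer is a single point on those geometries.

What barrier and what reaction energy belong to the level of the geometries? What do the other levels give for each, and how large is the shift in the barrier at each of them?

Barriers are counted from the minimum at the reactant end of the path; unless something else is named they are given in electronic energy, in the gas phase, at B3LYP-D3(BJ)/def2-SVP. The calculation gives a 71.9 kcal/mol barrier in electronic energy above the minimum at the reactant end of the path at B3LYP-D3(BJ)/def2-SVP in the gas phase. Beside it stands a 43.6 kcal/mol reaction energy in electronic energy between the minima at the two ends of the path at B3LYP-D3(BJ)/def2-SVP in the gas phase.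

The single points follow, one level after another, beginning with the level that keeps the basis set of the geometries. On those geometries, B3LYP/def2-SVP yields a 72.3 kcal/mol barrier in electronic energy above the minimum at the reactant end of the path at B3LYP/def2-SVP//B3LYP-D3(BJ)/def2-SVP in the gas phase. With it comes a 41.3 kcal/mol reaction energy in electronic energy between the minima at the two ends of the path at B3LYP/def2-SVP//B3LYP-D3(BJ)/def2-SVP in the gas phase. Set against B3LYP-D3(BJ)/def2-SVP, B3LYP/def2-SVP//B3LYP-D3(BJ)/def2-SVP moves the barrier, counted from the minimum at the reactant end of the path, by 0.4 kcal/mol, which counts as about the same, both in electronic energy in the gas phase.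

The two remaining levels use another functional and another basis set than the geometries' level. On the same geometries, the first of them returns an 81.9 kcal/mol barrier in electronic energy above the minimum at the reactant end of the path at M06-2X/def2-TZVP//B3LYP-D3(BJ)/def2-SVP in the gas phase. Next to that barrier stands a 46.0 kcal/mol reaction energy in electronic energy between the minima at the two ends of the path at M06-2X/def2-TZVP//B3LYP-D3(BJ)/def2-SVP in the gas phase. Set against B3LYP-D3(BJ)/def2-SVP, M06-2X/def2-TZVP//B3LYP-D3(BJ)/def2-SVP raises the barrier, counted from the minimum at the reactant end of the path, by 10.0 kcal/mol, both in electronic energy in the gas phase.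

On the same geometries, the last of them comes out with an 84.5 kcal/mol barrier in electronic energy above the minimum at the reactant end of the path at ωB97M-V/def2-TZVP//B3LYP-D3(BJ)/def2-SVP in the gas phase. Alongside it the step carries a 47.9 kcal/mol reaction energy in electronic energy between the minima at the two ends of the path at ωB97M-V/def2-TZVP//B3LYP-D3(BJ)/def2-SVP in the gas phase. Set against B3LYP-D3(BJ)/def2-SVP, ωB97M-V/def2-TZVP//B3LYP-D3(BJ)/def2-SVP raises the barrier, counted from the minimum at the reactant end of the path, by 12.6 kcal/mol, both in electronic energy in the gas phase.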